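`O=[C:4]1[O:6][CH2:3][CH:7]=[CH:9][C@H:2]1C(F)(F)F>>O=[C:4]=[O:6].FC(F)(F)/[CH:2]=[CH:9]/[CH:7]=[CH2:3]`

`O=[C:4]1[O:6][CH2:3][CH:7]=[CH:9][C@@H:2]1Cc1ccccc1>>O=[C:4]=[O:6].c1ccc(C/[CH:2]=[CH:9]/[CH:7]=[CH2:3])cc1`

Each of the two reactions drawn here, read from left to right, is a retro-hetero-Diels-Alder loss of carbon dioxide from a 3,6-dihydro-2-pyranone to a diene.

The single change between the two structures is the group on C2: the trifluoromethyl member carries a trifluoromethyl group there, the benzyl member a benzyl group, whose methylene links C2 to a phenyl ring. Each reactant is a six-membered cyclic ester, and its ring runs through C4, O6, C3, C7, C9 and C2. C4 is the carbonyl carbon, bonded to the ring oxygen O6 and to C2. O6 continues to the methylene carbon C3, C7 and C9 share the ring's carbon-carbon double bond, and C2 bears one hydrogen and the varied group. In both reactions, two ring bonds break, C2-C4 and C3-O6. O6-C4 rises to a double bond, and C4 leaves with its two oxygens as carbon dioxide. C9-C7 drops to a single bond, while C2-C9 and C7-C3 each rise to a double bond. The varied group therefore stands directly on a reacting atom, one that loses a bond to C4. The second product of each member is an open-chain diene built on C3, C7, C9 and C2, with C3 as its methylene end and the varied group on C2 at the other end.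

All barriers here come from one level, B3LYP-D3(BJ)/def2-SVP, in the gas phase; both members' barriers are counted from the reactant at its lowest located minimum; gaps of 1.0 kcal/mol or less are left uncalled; both kinds of energy are computed on one set of geometries, optimised at B3LYP-D3(BJ)/def2-SVP, with the harmonic frequencies from there; a zero-point-corrected energy holds the electronic energy and the zero-point energy of the harmonic vibrations.

For the trifluoromethyl member the barrier in electronic energy is 40.8 kcal/mol, for the benzyl member it is 39.0 kcal/mol: the benzyl member has the lower barrier, by 1.8 kcal/mol.

The trifluoromethyl member comes to a barrier of 37.9 kcal/mol in the zero-point-corrected energy, the benzyl member to one of 36.3 kcal/mol; between the two lies a gap of 1.6 kcal/mol, the benzyl member being the lower.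

The trifluoromethyl member's barrier moves by -2.9 kcal/mol from electronic energy to the zero-point-corrected energy, the benzyl member's by -2.7 kcal/mol; with its sign, as the benzyl member's barrier less the trifluoromethyl member's, the gap reads -1.8 kcal/mol and then -1.6 kcal/mol: a move of 0.2 kcal/mol.

Among 387 counted pairs that 306 reactions of the class form, barriers move by 2.5 kcal/mol in the median, gaps by 0.1 kcal/mol, each taken without its sign; in eight of ten pairs the gap moves by 0.4 kcal/mol at most; the order that is called in electronic energy, in 267 pairs, stands in the zero-point-corrected energy in 257, is turned round in none and is too close to call in 10; this pair is one of those counted.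

For a further pair of this class, what the gap is in electronic energy serves as the estimate in the zero-point-corrected energy, and eight of ten stay within 0.4 kcal/mol of that; a single barrier is another matter: its median move, 2.5 kcal/mol, is at least twice the gap's, 0.1 kcal/mol; what is counted is what the change of the kind of energy does to a pair's gap, not the error of the harmonic treatment.

The gap of this pair moves by 0.2 kcal/mol, which lies within the 0.4 kcal/mol that covers eight cases of ten; the benzyl member has the lower barrier in electronic energy and in the zero-point-corrected energy alike: the order holds.

How often such an estimate holds was counted on some computed cases of the class; for further cases it may hold less often.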